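`C/[N:1]=[CH:3]/[CH:2]=[CH:5]\[O:6][C:7](=O)c1ccc(F)cc1`

N1-C7 forms and O6-C7 breaks in this reaction: `C/[N:1]=[CH:3]/[CH:2]=[CH:5]\[O:6][C:7](=O)c1ccc(F)cc1>>C[N:1](/[CH:3]=[CH:2]\[CH:5]=[O:6])[C:7](=O)c1ccc(F)cc1`. The step drawn here, read from left to right, is a 1,5-shift of an acyl group from oxygen to nitrogen.

The left side is one open-chain molecule, `C/[N:1]=[CH:3]/[CH:2]=[CH:5]\[O:6][C:7](=O)c1ccc(F)cc1`. N1 carries a methyl group and is double-bonded to C3, which makes it an imine nitrogen. C3 is joined by a single bond to C2, and C2 is double-bonded to C5; this double bond is drawn cis, with C3 and O6 on the same side. C5 bears O6, the ester oxygen that links the chain to C7. C7 is the carbonyl carbon of a benzoyl group, and the ring of that group has a fluorine para to the carbonyl. This molecule is an imine at one end of the chain and an enol ester at the other.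

The right side, `C[N:1](/[CH:3]=[CH:2]\[CH:5]=[O:6])[C:7](=O)c1ccc(F)cc1`, is also one open-chain molecule. N1-C7 is the new bond: N1 has three single bonds, to the methyl carbon, to C3 and to C7, and it is an amide nitrogen. O6-C7 is lost, and O6 ends up as the oxygen of an aldehyde at C5. Along the chain, N1-C3 drops to a single bond, C3-C2 rises to a double bond, C2-C5 drops to a single bond, and C5-O6 rises to a double bond. The double bond between C3 and C2 is drawn cis, with N1 and C5 on the same side.

Electronic energies in the gas phase are used throughout; only the level of the energy changes: the geometries are those of B3LYP-D3(BJ)/def2-SVP; by reaction energy is meant the difference between the reactant and the product, each at its lowest located minimum. This step's reaction energy is -5.9 kcal/mol at B3LYP-D3(BJ)/def2-SVP and -4.3 kcal/mol at B3LYP-D3(BJ)/def2-TZVP; that is a shift of +1.6 kcal/mol. For this class (156 counted steps), the median shift is +1.5 kcal/mol and eight of ten fall between +0.6 kcal/mol and +2.4 kcal/mol; this step is among those counted and lies inside that span. For a further step of this class, the reaction energy at B3LYP-D3(BJ)/def2-TZVP is estimated as the one at B3LYP-D3(BJ)/def2-SVP plus 1.5 kcal/mol, give or take 0.9 kcal/mol, that span's farthest reach from its median; such a margin covers the move from one level to the other and says nothing of the error left at the second. This step by the rule: -5.9 kcal/mol plus 1.5 kcal/mol comes to -4.4 kcal/mol, against -4.3 kcal/mol at B3LYP-D3(BJ)/def2-TZVP; the difference, 0.1 kcal/mol, is inside the margin.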